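`O=[C:8]1[CH2:9][C@@H:4](C2CC2)[O:6]1>>O=[C:8]=[O:6].C1CC1[CH:4]=[CH2:9]`

`O=[C:8]1[CH2:9][C@H:4](c2ccncc2)[O:6]1>>O=[C:8]=[O:6].c1cc([CH:4]=[CH2:9])ccn1`

As drawn, from left to right, either reaction is a loss of carbon dioxide from a beta-lactone ([2+2] cycloreversion to an alkene).

A single group separates the two structures: the cyclopropyl member has a cyclopropyl group on C4, and the 4-pyridyl member has a 4-pyridyl group there. The cyclopropyl group is a saturated ring of three carbons, bonded through one of them. The 4-pyridyl group is a pyridine ring, six-membered with one nitrogen, bonded through the carbon opposite that nitrogen. The rest of each reactant is identical: a four-membered lactone ring of three carbons and one oxygen. In that ring the carbonyl carbon C8 is bonded to the methylene carbon C9 and to the ring oxygen O6, and C4 is bonded to C9 and O6. Two bonds break in both reactions, C9-C8 and C4-O6, and no bond forms between atoms that were apart. C9-C4 rises to a double bond, and O6-C8 rises to a double bond. The changed group stands on a reacting atom: C4 is one end of the breaking bond C4-O6 and of C9-C4. The products are carbon dioxide, in which C8 carries O6 and the former carbonyl oxygen, and an alkene of C4 and C9, with C9 as a methylene end and C4 bearing one hydrogen and the group: vinylcyclopropane from the cyclopropyl member, and a vinylpyridine from the 4-pyridyl member.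

Both levels use one set of geometries, optimised at B3LYP-D3(BJ)/def2-SVP; electronic energy and the gas phase apply to every barrier here; which barrier is the lower is said only for gaps over 1.0 kcal/mol; the zero of both barriers is the reactant at its lowest located minimum. For the cyclopropyl member the barrier at B3LYP-D3(BJ)/def2-SVP is 33.3 kcal/mol, for the 4-pyridyl member it is 35.2 kcal/mol: the cyclopropyl member has the lower barrier, by 1.9 kcal/mol. At B3LYP-D3(BJ)/def2-TZVP, the cyclopropyl member has a barrier of 29.0 kcal/mol and the 4-pyridyl member one of 31.7 kcal/mol: the cyclopropyl member has the lower barrier, by 2.7 kcal/mol. Going from B3LYP-D3(BJ)/def2-SVP to B3LYP-D3(BJ)/def2-TZVP, the barrier of the cyclopropyl member moves by -4.3 kcal/mol, that of the 4-pyridyl member by -3.5 kcal/mol; the gap between the two, counted as the 4-pyridyl member's barrier less the cyclopropyl member's, changes from +1.9 kcal/mol to +2.7 kcal/mol, by 0.8 kcal/mol. Taking the counted pairs of the class together, 196 pairs of 106 reactions, barriers move by 3.4 kcal/mol in the median, gaps by 0.5 kcal/mol, each taken without its sign; in eight of ten pairs the gap moves by 1.0 kcal/mol at most; of the 151 pairs whose gap is called at B3LYP-D3(BJ)/def2-SVP, the order at B3LYP-D3(BJ)/def2-TZVP is the same in 140, the reverse in none and too close to call in 11; this pair is one of those counted. Where a further pair of the class comes in, take the gap at B3LYP-D3(BJ)/def2-SVP as the estimate of the gap at B3LYP-D3(BJ)/def2-TZVP, usually to within 1.0 kcal/mol; against a gap's 0.5 kcal/mol, a barrier's own median move is 3.4 kcal/mol: twice as much or more; none of these numbers says how accurate either level is. Worked on this pair: a move of 0.8 kcal/mol, within the allowance of 1.0 kcal/mol; the order of the two holds, with the cyclopropyl member the lower at B3LYP-D3(BJ)/def2-SVP as at B3LYP-D3(BJ)/def2-TZVP.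

How often such an estimate holds was counted on some computed cases of the class; for further cases it may hold less often.

With the geometries unchanged, a better level, ωB97M-V/def2-TZVP, gives barriers of 37.9 kcal/mol for the cyclopropyl member and 42.0 kcal/mol for the 4-pyridyl member.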